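On seeing `C[C@:9]1([CH2:3][CH:2]=O)N[O:5]1` beside `C[C:9](N[O:5][CH:2]=O)=[CH2:3]`, the forecaster thought of a formyl group handed from carbon to oxygen. The drawn structures allow that much to be checked by eye. In the reactant C9 sits in a three-membered ring with nitrogen and O5, and it carries a methyl group and the methylene carbon C3, which is bonded to the aldehyde carbon C2. Between the two drawings C9-O5 breaks, C2-C3 breaks and C2-O5 forms, while C9-C3 rises to a double bond. The reacting atoms C2, C3, C9 and O5 make a ring of four atoms at the saddle point.

What did the forecaster need in order to name a barrier? The forecaster reasoned that a four-membered arrangement should be costly for a neutral molecule. It reasoned that opening the small ring and making an ester and an alkene should release energy, and that this should pull the barrier down. The forecaster concluded that the cost of the four-membered geometry would remain, and its figure for the barrier was expected to reflect both effects.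

What did it need for the geometry? The forecaster pictured a polarised saddle point in which the ring bond to oxygen would loosen, with negative charge expected on O5 and positive charge expected on C9. The forecaster assumed that the electrophilic aldehyde carbon would accept the oxygen easily. It reasoned that C9-O5 should be well stretched and that C2-O5 should still be long. The forecaster judged that both bonds would be about equally far changed, so it expected a central transition state.

How long are the three bonds in the calculated geometry? The saddle point has C2-C3 at 1.84 Å and C9-O5 at 1.93 Å and C2-O5 at 1.80 Å at the transition state. Which of the two bonds to oxygen is the more stretched? Here C9-O5 at the transition state, 1.93 Å, is longer than C2-O5, 1.80 Å.

Lengths alone do not say how much bonding is left, and a definition has to come before any such figure: bond orders are Wiberg bond orders in the IAO basis and charges are IAO charges, at B3LYP-D3(BJ)/def2-SVP on the data set's geometries. With that fixed, the calculation gives a C9-O5 bond order of 0.28 at the transition state and a C2-O5 bond order of 0.50. For the carbon-carbon bond that breaks it gives a C2-C3 bond order of 0.57, and for its neighbour a C9-C3 bond order of 1.28. How far has each come? On the ring bond: C9-O5 has made 70% of its change in bond order. On the other two: C2-C3 has made 43% of its change in bond order, and C2-O5 has made 44% of its change in bond order. By this measure C9-O5 has come further than C2-O5, whereas the forecaster had expected the two to be about equally far changed. Over the set, on average the three forming and breaking bonds stand at 52% of their change in bond order.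

Is charge separated as well? The calculation puts a charge of -0.39 e on O5 and a charge of 0.29 e on C9. On the migrating carbon and the carbon it leaves it puts a charge of 0.32 e on C2 and a charge of -0.37 e on C3.

An energy means nothing until its convention is known: barriers are counted from the reactant as the data set optimised it on its own; unless something else is named they are given in electronic energy, in the gas phase, at B3LYP-D3/TZVP. The energies are the RGD1 data set's own, at B3LYP-D3/TZVP; the set assigned the saddle point to this reaction with a trained classifier and reports no path followed from it at a DFT level; bond orders and charges are ours, at B3LYP-D3(BJ)/def2-SVP on the data set's geometries. The data set lists this step in the opposite direction: the side told here as the reactant is the one that it lists as the product, and the barrier told here is counted from the data set's own energies of the saddle point and of that side. How high is the climb? The calculation gives a barrier in electronic energy at B3LYP-D3/TZVP in the gas phase (above the reactant as the data set optimised it on its own) that comes to 44.8 kcal/mol. What separates the two sides? It gives a reaction energy in electronic energy at B3LYP-D3/TZVP in the gas phase (between the molecules of the two sides, each as the data set optimised it on its own) that comes to -18.1 kcal/mol. For the way back it gives a reverse barrier in electronic energy at B3LYP-D3/TZVP in the gas phase (above the product as the data set optimised it on its own) that comes to 62.9 kcal/mol.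

Now the verdicts, item by item. On the breaking ring bond: the blind forecast of 1.95 Å for C9-O5 at the transition state was 0.02 Å too long, which counts as a hit. On the forming bond: the forecast of 2.05 Å for C2-O5 was 0.25 Å too long. On the position of the saddle point: the blind forecast that the transition state would be central holds: the transition state is central. On the barrier: the blind forecast of 33.0 kcal/mol for the barrier in electronic energy at B3LYP-D3/TZVP in the gas phase (above the reactant as the data set optimised it on its own) was 11.8 kcal/mol too low.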